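Look at the structures before anything else. In `FC(F)(F)[C:6]#[N+:7][N-:3]c1ccccc1` a trifluoromethyl group sits on C6 and a phenyl ring on N3, with N7 between them; N7 carries the formal positive charge, N3 the negative one. The partner, `[CH2:8]=[O:4]`, has two hydrogens on C8. Now the right side: `FC(F)(F)[C:6]1=[N:7][N:3](c2ccccc2)[CH2:8][O:4]1`. You see a five-membered ring of C6, N7, N3, C8 and O4, with the trifluoromethyl group still on C6 and the phenyl ring still on N3. Which bonds are new? C6-O4 forms, and N3-C8 forms. O4-C8 drops to a single bond, and C6-N7 drops from a triple to a double bond. The step drawn here, read from left to right, is a 1,3-dipolar cycloaddition of a nitrile imine to a carbonyl group.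

So how high is the barrier, and is there one number for it? Which kind of energy do you quote, and how far does the answer move from one kind to the next? Let us fix the ground: energies are given in electronic energy at ωB97M-V/def2-TZVP//B3LYP-D3(BJ)/def2-SVP in the gas phase, unless something else is named, and a barrier is counted from the separated molecules. On that footing, the climb to the saddle point comes out as a barrier in electronic energy above the separated molecules at ωB97M-V/def2-TZVP//B3LYP-D3(BJ)/def2-SVP in the gas phase that comes to 5.9 kcal/mol.

What does zero-point energy do to it? The calculation gives a barrier in electronic energy with zero-point energy above the separated molecules at ωB97M-V/def2-TZVP//B3LYP-D3(BJ)/def2-SVP in the gas phase that comes to 7.5 kcal/mol.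

The enthalpy of activation is the heat content of the saddle point minus that of the separated molecules, with thermal motion and pressure-volume work counted in. For this step you read a barrier in enthalpy above the separated molecules at ωB97M-V/def2-TZVP//B3LYP-D3(BJ)/def2-SVP in the gas phase that comes to 6.8 kcal/mol. Going from electronic energy to enthalpy at B3LYP-D3(BJ)/def2-SVP in the gas phase moves the barrier, counted from the separated molecules, by 0.9 kcal/mol, which counts as about the same.

Now free energy, the harmonic form first: here the step shows a barrier in free energy (harmonic, 1 atm) above the separated molecules at ωB97M-V/def2-TZVP//B3LYP-D3(BJ)/def2-SVP in the gas phase that comes to 18.6 kcal/mol. Going from electronic energy to free energy (harmonic, 1 atm) at B3LYP-D3(BJ)/def2-SVP in the gas phase raises the barrier, counted from the separated molecules, by 12.7 kcal/mol.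

What about the treatment of the low modes? With the Grimme treatment, the calculation has a barrier in free energy (low modes after Grimme, 1 atm) above the separated molecules at ωB97M-V/def2-TZVP//B3LYP-D3(BJ)/def2-SVP in the gas phase that comes to 18.9 kcal/mol.

And the standard state? Change it, and the harmonic treatment gives a barrier in free energy (harmonic, 1 M) above the separated molecules at ωB97M-V/def2-TZVP//B3LYP-D3(BJ)/def2-SVP in the gas phase that comes to 16.7 kcal/mol. With the low modes after Grimme, the same standard state gives a barrier in free energy (low modes after Grimme, 1 M) above the separated molecules at ωB97M-V/def2-TZVP//B3LYP-D3(BJ)/def2-SVP in the gas phase that comes to 17.0 kcal/mol. Going from electronic energy to free energy (low modes after Grimme, 1 M) at B3LYP-D3(BJ)/def2-SVP in the gas phase raises the barrier, counted from the separated molecules, by 11.1 kcal/mol.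

Where does the step lead? The step shows a reaction energy in electronic energy between the minima at the two ends of the path at ωB97M-V/def2-TZVP//B3LYP-D3(BJ)/def2-SVP in the gas phase that comes to -57.1 kcal/mol. The path has a reaction energy in electronic energy between the minima at the two ends of the path at B3LYP-D3(BJ)/def2-SVP in the gas phase that comes to -50.2 kcal/mol.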